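`C=C([N:7]=C)/[C:8](C)=[CH:4]\N`

An amino group and a hydrogen sit on C4, a methyl group sits on C8, and N7 carries a methylene end through a double bond, as the reaction shows: `C=C([N:7]=C)/[C:8](C)=[CH:4]\N>>C=C1[N+:7](=C)[C@@H:4](N)[C-:8]1C`. Sorted by what happens to the bonds, this step stands with steps that start from one molecule, from a public data set, recomputed at one level, in which likewise a carbon-nitrogen bond forms and a carbon-carbon double bond becomes a single bond. The sorting looks at the changing bonds and at which of them share an atom, at nothing beyond in the molecule; the members hold up to 10 non-hydrogen atoms.

What is the reactant? The molecule `C=[N:7]C(=C)/[C:8](C)=[CH:4]\N` is an open chain with no ring and no formal charge. C8 and C4 share a carbon-carbon double bond. C8 is also joined by a single bond to a central carbon, and that carbon carries N7 and another methylene end, the latter through a double bond of its own.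

Which two atoms meet? They are C4 and N7, the two ends of a chain of four atoms: C4, C8, the central carbon, N7.

Which bonds change? The new bond C4-N7 forms, and C8-C4 drops to a single bond.

What is new in the product? The molecule `C=C1[C-:8](C)[C@H:4](N)[N+:7]1=C` holds a four-membered ring of one nitrogen and three carbons. C4 now bears four single bonds, to its hydrogen, the amino group, N7 and C8, and it is a stereocentre as drawn. N7 bears a positive formal charge, and C8, with its methyl group, bears a negative one.

B3LYP-D3(BJ)/def2-SVP for energies, geometries and harmonic frequencies alike, an ideal gas at 298.15 K and 1 atm; in this class one molecule passes through the saddle point, and barriers count from the minimum at the reactant end of the path. The Gibbs free energy of activation is the electronic barrier plus the changes in zero-point energy and thermal enthalpy, plus the entropy term, which is minus the temperature times the change in entropy. This step has an electronic barrier of 57.5 kcal/mol; in free energy it stands at 54.9 kcal/mol: a correction of -2.6 kcal/mol. -0.1 kcal/mol is the entropy term by itself: translation and nearly all rotation of the single molecule carry through to the saddle point unchanged. -1.3 kcal/mol is the median correction over 77 of the class's steps, and -2.6 kcal/mol to 0.0 kcal/mol holds four in five of them; the step told here lies at the lower end of that range. An estimate for a further step of the class: its electronic barrier with 1.3 kcal/mol taken off, give or take 1.3 kcal/mol; at least four counted steps in five bear that out. The rule's answer for this step is 56.2 kcal/mol, the calculated barrier 54.9 kcal/mol; they part by 1.3 kcal/mol: inside the margin.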